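What happens, bond by bond, when these two molecules meet, and how high is the climb?

Let us start with the groups on the reacting atoms in `C[N+:4](=[CH2:3])[CH2-:9].CO[C:5](C)=[CH2:6]>>CO[C@@:5]1(C)[CH2:9][N:4](C)[CH2:3][CH2:6]1`. N4 carries a methyl group and stands between C3 and C9, and both of those carbons are bare methylene ends. C5 carries a methoxy group and a methyl group, while its neighbour C6 is a bare methylene. As drawn, from left to right, this step is a 1,3-dipolar cycloaddition of an azomethine ylide to an alkene. Partner A is `[CH2:3]=[N+:4]([CH2-:9])C`, which bears C3, N4 and C9, and partner B is `[CH2:6]=[C:5](C)OC`, which bears C5 and C6.

Now the bonds. Two bonds form, C3-C6 and C9-C5. C6-C5 drops to a single bond, and C3-N4 drops to a single bond. The product holds a five-membered ring.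

Next, consider how one might reason from the drawing alone. The forecaster reasoned that both partners were rich in electrons. It expected a mediocre match of frontier orbitals and a higher barrier than with an electron-poor alkene, though the reactive ylide should still ease the climb. The forecaster argued that C5 would end up fully substituted and that oxygen could support it if its bond lagged. It expected C3-C6 to form at an open methylene and to be the more advanced bond, with C9-C5 expected to stay longer.

Let us go to the transition state, and fix our terms on the way. Bond orders are Wiberg bond orders in the IAO basis and charges are IAO charges, at B3LYP-D3(BJ)/def2-SVP. The saddle point shows lengths of 2.43 Å for C3-C6 and 2.52 Å for C9-C5 at the transition state. The forecast of 2.22 Å for C3-C6 proved 0.21 Å too short. As for the second distance, the forecast of 2.50 Å for C9-C5 proved 0.02 Å too short, which counts as a hit. The finished ring has a C3-C6 distance of 1.55 Å at the product end of the path and a C9-C5 distance of 1.56 Å.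

How far has each new bond come? C3-C6 stands at 27% of its change in bond order at the transition state, and C9-C5 stands at 25% of its change in bond order. The blind forecast that C3-C6 would be further along than C9-C5 at the transition state does not hold: at the transition state, C3-C6 and C9-C5 are about equally far along. At that same point the two drawn double bonds appear as C6-C5 with a bond order of 1.59 at the transition state and C3-N4 with a bond order of 1.36.

Where on the path does this lie? The saddle point is early. The path runs in one stage.

Which partner gives electrons? Partner A has given up 0.09 e of charge at the transition state, and partner B has taken up 0.09 e of charge at the transition state.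

Now for your question about the climb. What follows is electronic energy at ωB97M-V/def2-TZVP on geometries from B3LYP-D3(BJ)/def2-SVP in the gas phase, with each barrier counted from the complex of the two partners, wherever nothing else is named. The calculation gives an 8.0 kcal/mol barrier at ωB97M-V/def2-TZVP//B3LYP-D3(BJ)/def2-SVP in the gas phase, in electronic energy, above the complex of the two partners. The blind forecast of 11.0 kcal/mol for the barrier in electronic energy above the complex of the two partners at ωB97M-V/def2-TZVP//B3LYP-D3(BJ)/def2-SVP in the gas phase proved 3.0 kcal/mol too high.

What does it cost to bend each partner into shape? The electronic distortion energy of partner B at B3LYP-D3(BJ)/def2-SVP in the gas phase, 11.3 kcal/mol, is larger than that of partner A, 6.4 kcal/mol.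

And where does the step end? It ends with a reaction energy of -63.0 kcal/mol at ωB97M-V/def2-TZVP//B3LYP-D3(BJ)/def2-SVP in the gas phase, in electronic energy, between the minima at the two ends of the path.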